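In `CCC[C:5]#[N+:2][S-:9].CS[C:4](C)=[CH2:8]>>CCC[C:5]1=[N:2][S:9][CH2:8][C@@:4]1(C)SC`, a propyl chain sits on C5, a methyl group and a methylsulfanyl group sit on C4, and C8 carries two hydrogens and no other substituent. The step drawn here, read from left to right, is a 1,3-dipolar cycloaddition of a nitrile sulfide to an alkene. The nitrile sulfide `CCC[C:5]#[N+:2][S-:9]` presents a connected run of three atoms, C5, N2 and S9: C5 is triply bonded to N2, N2 bears a formal positive charge, and the terminal atom S9 bears a formal negative charge. The alkene `[CH2:8]=[C:4](C)SC` has its carbon-carbon double bond between C4 and C8; C4 bears no hydrogen, and the sulfur of the methylsulfanyl group is bonded directly to it. The two ends of the three-atom run, C5 and S9, are the atoms that meet the two alkene carbons. Two bonds form: C5-C4 joins the carbon end of the nitrile sulfide to the substituted alkene carbon, and S9-C8 joins the sulfur end to the methylene end. In the same step, C4-C8 drops to a single bond, and C5-N2, drawn as a triple bond in the nitrile sulfide, is drawn as a double bond in the product. That product, `CCC[C:5]1=[N:2][S:9][CH2:8][C@@:4]1(C)SC`, is uncharged and holds a new five-membered ring of C5, N2, S9, C8 and C4. C5 now bears the propyl chain and C4 is a stereocentre, drawn with one configuration, that bears the methyl and methylsulfanyl groups; C8 is a ring methylene bonded to S9. Gas phase, electronic energies, barriers from the separated molecules; the geometries come from B3LYP-D3(BJ)/def2-SVP. 16.1 kcal/mol at B3LYP/def2-SVP, 5.3 kcal/mol at B3LYP-D3(BJ)/def2-SVP: this step's barrier moves by -10.8 kcal/mol between the two. Over 462 steps of the class, computed alike, that change has a median of -9.6 kcal/mol; its middle eight tenths run from -11.5 kcal/mol to -7.5 kcal/mol: this step lies inside that span. For a next step of this class computed alike: add the class's median to the barrier at B3LYP/def2-SVP and allow for 2.1 kcal/mol: in eight of ten or more of these steps the sum lay that near the barrier at B3LYP-D3(BJ)/def2-SVP. This step's own sum, 6.5 kcal/mol, misses its barrier at B3LYP-D3(BJ)/def2-SVP by 1.2 kcal/mol: within the allowance; with nothing added the two barriers lie 10.8 kcal/mol apart; this step is one of the 462 steps counted.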